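`c1ccc(O[C@@H:2]([CH2:6][CH:8]=[CH2:1])[CH:9]=[CH2:4])cc1>>c1ccc(O/[CH:2]=[CH:9]\[CH2:4][CH2:1][CH:8]=[CH2:6])cc1` is the phenoxy member, and `c1cc([C@H:2]([CH2:6][CH:8]=[CH2:1])[CH:9]=[CH2:4])co1>>c1cc(/[CH:2]=[CH:9]\[CH2:4][CH2:1][CH:8]=[CH2:6])co1` is the 3-furyl member. Taken from left to right as drawn, the one reaction is a Cope rearrangement and so is the other.

Both reactions involve the same six labelled carbon atoms: C1, C8, C6, C2, C9 and C4. On the left-hand side of each reaction, these atoms form an open chain in that sequence. C1 is doubly bonded to C8, C8 is singly bonded to C6, C6 is singly bonded to C2, C2 is singly bonded to C9, and C9 is doubly bonded to C4. On the right-hand side stands another open chain, now in the sequence C2, C9, C4, C1, C8, C6, with C2 and C6 at its two ends. The new C1-C4 single bond forms, and C6-C2 breaks. C8-C6 rises to a double bond, and C2-C9 rises to a double bond. C1-C8 drops to a single bond, and C9-C4 drops to a single bond. The one group that is changed is the group on C2. In the phenoxy member, a benzene ring is attached to C2 through an oxygen atom. In the 3-furyl member, a five-membered ring containing one oxygen atom is attached to C2 through a ring carbon. On both sides of both reactions, this group sits directly on C2, an atom whose bonds change.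

Neither kind of energy has structures of its own: structures and harmonic frequencies are those of B3LYP-D3(BJ)/def2-SVP; the four reaction energies are computed at B3LYP-D3(BJ)/def2-SVP for the gas phase; one definition serves both members: right-hand side less left-hand side, taken between the reactant and the product, each at its lowest located minimum; two reaction energies within 1.0 kcal/mol of each other are too close to call; otherwise the more negative one is named as the lower; the conditions behind a free energy are an ideal gas at 1 atm for each molecule, and 298.15 K. In electronic energy the phenoxy member shows a reaction energy of -3.9 kcal/mol, the 3-furyl member one of -5.3 kcal/mol; the 3-furyl member's reaction energy is the lower of the two, by 1.4 kcal/mol. The reaction energies in free energy are -3.3 kcal/mol (the phenoxy member) and -4.0 kcal/mol (the 3-furyl member); neither is named as the lower, since 0.7 kcal/mol is too close to call. Run the 3-furyl member's reaction forwards and the phenoxy member's backwards, on paper: the energy of that exchange is the 3-furyl member's reaction energy less the phenoxy member's. From electronic energy to free energy, +0.6 kcal/mol is the shift of the phenoxy member's reaction energy and +1.3 kcal/mol that of the 3-furyl member's; the difference was -1.4 kcal/mol and becomes -0.7 kcal/mol: a change of 0.7 kcal/mol. The count for this class covers 218 pairs built from 172 reactions: signs aside, the median is 0.6 kcal/mol for a reaction energy's shift and 0.7 kcal/mol for a difference's change, and 1.1 kcal/mol bounds the change in eight pairs out of ten; of 157 pairs with a lower member in electronic energy, that member is still the lower in free energy in 135, the other one in none, and the call is too close in 22; that count includes this pair. Given a further pair from this class, the difference in electronic energy serves as the estimate in free energy, to within 1.1 kcal/mol eight times out of ten; in 135 of the 157 ranked pairs the lower member stays the same; in this class one reaction energy alone shifts no more than a difference changes: 0.6 kcal/mol against 0.7 kcal/mol in the median; whether the harmonic treatment is right in itself, these counts do not say. Held against that rule, this pair's difference changes by 0.7 kcal/mol, within the rule's 1.1 kcal/mol; in electronic energy the lower reaction energy belongs to the 3-furyl member; in free energy the call is too close.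

How often such an estimate holds was counted on some computed cases of the class; for further cases it may hold less often.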